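In the methyl ester `[CH3:6][O:1][C:8](=O)CCO` the carbonyl carbon C8 bears the ester oxygen O1 and a chain of two methylene groups ending in a hydroxyl group, and O1 bears the methyl carbon C6, whose three hydrogens include H6. The step as drawn is `O=[C:8](CCO)[O:1][CH3:6]>>[O:1]=[CH2:6].O=[CH:8]CCO`. A carbon-hydrogen bond forms, a carbon-hydrogen bond breaks, a carbon-oxygen bond breaks and a carbon-oxygen single bond becomes a double bond: this step and the other members of its class, steps that start from one molecule, taken from two public data sets and computed anew, share this pattern of bonds. For the class it counts which bonds change and which of them share an atom, nothing else in the molecule; no member has more than 9 non-hydrogen atoms. The reactant is a neutral open-chain molecule with no ring as drawn, and C6 has no carbon neighbour, its one non-hydrogen partner being O1. H6 is the hydrogen that changes carbon: C6-H6 breaks and C8-H6 forms, so H6 moves between the two carbons that O1 links in the reactant. O1-C8 breaks, and C6-O1 rises to a double bond. At the saddle point the reacting atoms C8, O1, C6 and H6 form a ring of four atoms. The products are two separate molecules: formaldehyde `[CH2:6]=[O:1]`, whose C6 now bears two hydrogens and a doubly bonded O1, and the hydroxy aldehyde `O=[CH:8]CCO`, whose C8 now bears the former H6 where O1 stood. Gas phase, electronic energies, barriers from the minimum at the reactant end of the path; the geometries come from B3LYP-D3(BJ)/def2-SVP. 80.8 kcal/mol at B3LYP-D3(BJ)/def2-SVP, 82.4 kcal/mol at ωB97M-V/def2-TZVP: this step's barrier moves by +1.6 kcal/mol between the two. Over 64 steps of the class, computed alike, that change has a median of +2.5 kcal/mol; its middle eight tenths run from +1.3 kcal/mol to +4.9 kcal/mol: this step lies inside that span. The barrier at ωB97M-V/def2-TZVP of a next step computed alike is estimated by its barrier at B3LYP-D3(BJ)/def2-SVP with the class's median added, give or take 2.4 kcal/mol: it held in eight of ten or more of these steps. With nothing added this step's barriers at B3LYP-D3(BJ)/def2-SVP and at ωB97M-V/def2-TZVP lie 1.6 kcal/mol apart; adding the median gives 83.3 kcal/mol and leaves 0.9 kcal/mol: within the allowance. This step is itself among the 64 steps counted.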